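`[H]/N=[CH:7]/[O:3][C:8](=O)[NH2:4]>>O=[C:8]=[O:3].[NH-][CH+:7][NH2:4]` The reactant as drawn is one chain: an imine nitrogen is doubly bonded to a formyl-type carbon, that carbon is joined through an oxygen to a carbonyl carbon, and the carbonyl carbon bears an amino group. Carbon dioxide and a formamidine-type fragment stand on the product side. N4-C7 forms, while N4-C8 and O3-C7 break, and the reacting atoms close a ring of four atoms at the transition state. For the carbon dioxide and its nitrogen-bearing partner, where the path ends, the product molecules lie side by side in one complex.

In e, and in the order reactant end of the path, transition state, product end, the labelled atoms bear these IAO charges, at B3LYP-D3(BJ)/def2-SVP: C7 0.24, 0.23, 0.14; N4 -0.50, -0.40, -0.49; C8 0.58, 0.59, 0.68; O3 -0.32, -0.41, -0.34. N4 is the nitrogen of the amino group, bonded to the carbonyl carbon in the reactant and to the former imine carbon in the product; among the labelled atoms N4 has become more positive by 0.10 e on the way to the transition state, more than any other.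

The Wiberg bond orders (IAO basis, at B3LYP-D3(BJ)/def2-SVP) of the bonds that change, again at the reactant end of the path, the transition state and the product end: N4-C7 0.00, 0.55, 1.17; N4-C8 1.25, 0.83, 0.02; O3-C7 1.09, 0.51, 0.00; C8-O3 0.88, 1.28, 1.93. As drawn, the bond from C7 to the imine nitrogen also changes, from double to single, because the formamidine is written in a charge-separated resonance form. O3-C7 is the bond between the bridging oxygen and the imine carbon, and N4-C8 ties the amino group to the carbonyl carbon; of the bonds that form or break, O3-C7, which breaks, has come furthest at the transition state, 54% of its change in bond order, and N4-C8, which breaks, least, 35%. Over the bonds that form or break (N4-C7, N4-C8 and O3-C7), and not over those that only change their order, the synchronicity at the transition state comes to 0.88; at 1 all of them would have gone through the same share of their change in bond order. N4-C7 makes up 53% of the stretching of the three forming and breaking bonds in the transition state's imaginary mode (631i cm-1): the largest share. Reactant end of the path, transition state, product end: in that order, the sum of the Wiberg orders of the changing bonds that end at one atom: N4 (N4-C7 and N4-C8): 1.25, 1.38, 1.19, the transition state's the highest of the three. For the passage of the amino group from the carbonyl carbon to the imine carbon, with carbon dioxide set free, the calculation gives a barrier in electronic energy above the minimum at the reactant end of the path at ωB97M-V/def2-TZVP//B3LYP-D3(BJ)/def2-SVP in the gas phase that comes to 51.7 kcal/mol.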